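`Clc1cccc(C[S@@H+:6][SiH2-:9])c1`

The bond to be made is Si9-H6 and the bond to be broken is S6-H6, in the reaction as drawn: `Clc1cccc(C[S@@H+:6][SiH2-:9])c1>>Clc1cccc(C[S:6][SiH3:9])c1`.

As drawn, from left to right, this step is a shift of a hydrogen from sulfur to silicon in the Lewis adduct of a silylene with a single thiol molecule, the second half of the insertion into the S-H bond, computed in the gas phase.

The left side is one molecule, an adduct in which two neighbouring atoms carry formal charges: plus on S6, minus on Si9. H6 sits on S6, which also bears a benzyl group through its methylene carbon; the ring of that group has a chlorine meta to the methylene. Si9 carries two hydrogens, and neither of them is the former H6. S6 is drawn as a stereocentre in the reactant, with a defined configuration. The right side is again one molecule, a neutral silyl sulfide with the formal charges gone. There the S6-H6 bond is lost and the new Si9-H6 bond stands in its place, at the other end of the sulfur-silicon link. Si9 now carries three hydrogens, the former H6 among them, and S6 carries none. The product is drawn with no configuration at S6, which has two substituents there. H6 is the one atom that has swapped one bonding partner for another on the product side.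

For both reaction energies the reactant side's energy is taken off the product side's: a difference between the reactant and the product, each at its lowest located minimum; in this class one molecule becomes another; the geometries, the harmonic frequencies and the energies all come from one level, B3LYP-D3(BJ)/def2-SVP in the gas phase; the free energies refer to 298.15 K and to ideal gases at 1 atm each; by the entropy term is meant minus the temperature times the step's change of entropy: plus where entropy falls, minus where it rises. The electronic reaction energy of this step, -44.2 kcal/mol, becomes -42.5 kcal/mol in free energy: the correction amounts to +1.7 kcal/mol. +1.2 kcal/mol is the entropy term by itself: with the count of molecules unchanged, translation carries over and rotation nearly so; what is left of the correction, +0.5 kcal/mol, is zero-point energy and thermal enthalpy. For the 17,607 computed steps of whatever class in which one molecule becomes another, the largest with 26 non-hydrogen atoms, the median correction is +0.1 kcal/mol, four in five from -1.6 kcal/mol to +3.1 kcal/mol; for any such step of a class not counted here the rule by the count of molecules lets the electronic reaction energy stand as the estimate; margin 3.0 kcal/mol. The 141 steps counted for this class have their median correction at +1.3 kcal/mol, and four in five of the corrections lie between +0.5 kcal/mol and +2.2 kcal/mol; this step's own correction lies inside that range. The class's own rule puts the reaction energy in free energy of a further step of the class at its electronic reaction energy plus 1.3 kcal/mol, margin 0.9 kcal/mol, the greatest distance from the median inside that range; at least four in five of the counted steps lie within it; such a margin covers the correction alone and says nothing of how accurate either reaction energy is; 0.9 kcal/mol on a median correction of 1.3 kcal/mol: more than half: what the class adds for a further step is the direction of the correction more than a number. This step by the count of molecules: -44.2 kcal/mol unchanged, against -42.5 kcal/mol from the calculation, a gap of 1.7 kcal/mol, inside the count's margin of 3.0 kcal/mol. The class's rule on this step: -44.2 kcal/mol plus 1.3 kcal/mol gives -42.9 kcal/mol, which lies 0.4 kcal/mol from the computed -42.5 kcal/mol, inside the class's margin of 0.9 kcal/mol; of the two the class's rule lands nearer.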